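Right, let us put the step on the board: `N#CC[N:1]=[N+:2]=[N-:3].C[C:5]#[C:9]c1ccco1>>C[c:5]1[n:3][n:2][n:1](CC#N)[c:9]1-c1ccco1`. N1 of the azide carries a methylene group, and that methylene carries the cyano group. C5 of the alkyne carries a methyl group, and C9 carries the furan ring, joined through the ring carbon next to the oxygen. Two bonds form, N1-C9 and N3-C5, and they close a five-membered ring of N1, N2, N3, C5 and C9.

The step drawn here, read from left to right, is a 1,3-dipolar cycloaddition of an azide to an alkyne.

We work from one set of structures: the saddle point and the minima on both sides, optimised at B3LYP-D3(BJ)/def2-SVP. Every other level we take up is a single point on those structures. How high is the barrier of this step? How large is the reaction energy? And how far do these two numbers differ from level to level?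

Here the level is B3LYP-D3(BJ)/def2-SVP in the gas phase, energies are told in electronic energy and a barrier is measured from the separated molecules, save where something else is named. For the climb to the saddle point, the calculation finds a 12.1 kcal/mol barrier above the separated molecules, in electronic energy at B3LYP-D3(BJ)/def2-SVP in the gas phase. Across the whole step we have a reaction energy of -74.5 kcal/mol between the separate, relaxed molecules of the two sides, in electronic energy at B3LYP-D3(BJ)/def2-SVP in the gas phase.

Let us exchange the basis set and leave the rest of the level as it stands. The single point on our structures returns an 11.2 kcal/mol barrier above the separated molecules, in electronic energy at B3LYP-D3(BJ)/6-31G(d)//B3LYP-D3(BJ)/def2-SVP in the gas phase. For the step as a whole there is a reaction energy of -75.4 kcal/mol between the separate, relaxed molecules of the two sides, in electronic energy at B3LYP-D3(BJ)/6-31G(d)//B3LYP-D3(BJ)/def2-SVP in the gas phase. From B3LYP-D3(BJ)/def2-SVP to B3LYP-D3(BJ)/6-31G(d)//B3LYP-D3(BJ)/def2-SVP the barrier, counted from the separated molecules, moves by 0.9 kcal/mol: the two values count as about the same; both barriers are in electronic energy in the gas phase.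

Next comes a second functional, on the basis set we began with. Our saddle point now carries a 12.5 kcal/mol barrier above the separated molecules, in electronic energy at PBE0-D3(BJ)/def2-SVP//B3LYP-D3(BJ)/def2-SVP in the gas phase. The two sides are linked by a reaction energy of -83.2 kcal/mol between the separate, relaxed molecules of the two sides, in electronic energy at PBE0-D3(BJ)/def2-SVP//B3LYP-D3(BJ)/def2-SVP in the gas phase. From B3LYP-D3(BJ)/def2-SVP to PBE0-D3(BJ)/def2-SVP//B3LYP-D3(BJ)/def2-SVP the barrier, counted from the separated molecules, moves by 0.4 kcal/mol: the two values count as about the same; both barriers are in electronic energy in the gas phase.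

We keep that functional and exchange the basis set once again. Here the calculation arrives at a 16.2 kcal/mol barrier above the separated molecules, in electronic energy at PBE0-D3(BJ)/def2-TZVP//B3LYP-D3(BJ)/def2-SVP in the gas phase. The step as a whole comes with a reaction energy of -76.1 kcal/mol between the separate, relaxed molecules of the two sides, in electronic energy at PBE0-D3(BJ)/def2-TZVP//B3LYP-D3(BJ)/def2-SVP in the gas phase. From B3LYP-D3(BJ)/def2-SVP to PBE0-D3(BJ)/def2-TZVP//B3LYP-D3(BJ)/def2-SVP the barrier, counted from the separated molecules, rises by 4.1 kcal/mol; both barriers are in electronic energy in the gas phase.

Two further levels remain, and we take them one after the other. The first single point yields a 21.5 kcal/mol barrier above the separated molecules, in electronic energy at M06-2X/def2-TZVP//B3LYP-D3(BJ)/def2-SVP in the gas phase. Alongside it stands a reaction energy of -69.9 kcal/mol between the separate, relaxed molecules of the two sides, in electronic energy at M06-2X/def2-TZVP//B3LYP-D3(BJ)/def2-SVP in the gas phase. From B3LYP-D3(BJ)/def2-SVP to M06-2X/def2-TZVP//B3LYP-D3(BJ)/def2-SVP the barrier, counted from the separated molecules, rises by 9.4 kcal/mol; both barriers are in electronic energy in the gas phase.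

The last single point on these structures yields an 18.4 kcal/mol barrier above the separated molecules, in electronic energy at ωB97X-D/6-311+G(d,p)//B3LYP-D3(BJ)/def2-SVP in the gas phase. With it comes a reaction energy of -75.0 kcal/mol between the separate, relaxed molecules of the two sides, in electronic energy at ωB97X-D/6-311+G(d,p)//B3LYP-D3(BJ)/def2-SVP in the gas phase. From B3LYP-D3(BJ)/def2-SVP to ωB97X-D/6-311+G(d,p)//B3LYP-D3(BJ)/def2-SVP the barrier, counted from the separated molecules, rises by 6.3 kcal/mol; both barriers are in electronic energy in the gas phase.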